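The reactant `O/N=[c:6]1\[c-:2][n+:1]1O` holds a ring of three atoms: the nitrogen N1, the carbon C2 and the carbon C6. N1 is drawn with a positive formal charge and carries a hydroxyl group. C2 is drawn with a negative formal charge and bears no substituent at all. C6 carries, outside the ring, a double bond to the nitrogen of an oxime group, which in turn holds a second hydroxyl group. Each ring atom is bonded to the other two, so the ring contains three bonds, and N1-C6 is the one that links the two substituted atoms. In the product `ON=[C:6]=[C:2]=[N:1]O` there is no ring. The atoms stand in an open chain in which C2 lies between C6 and N1, the drawn formal charges are gone, and each end of the chain is closed by a nitrogen with its hydroxyl group. Reading one structure against the other, N1-C6 breaks, and the three reacting atoms are the ring itself. The whole change is written as `O/N=[c:6]1\[c-:2][n+:1]1O>>ON=[C:6]=[C:2]=[N:1]O`.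

Several things remain open once the structures have been read. How long is N1-C6 at successive places on the way, and what bond order goes with each length? Where on the way does the transition state lie? How high is the barrier?

Two conventions are needed for the answers. For the bonding, bond orders are Wiberg bond orders in the IAO basis and charges are IAO charges. For the energies, what follows is electronic energy at B3LYP-D3(BJ)/def2-SVP in the gas phase wherever nothing else is named, with each barrier counted from the minimum at the reactant end of the path.

The quantity to watch from the reactant end is the separation of N1 from C6 across the ring, with the energy that belongs to it. On the climb, at 23% of the stretch of the path in which the bonds change the electronic energy at B3LYP-D3(BJ)/def2-SVP in the gas phase is 6.3 kcal/mol above the minimum at the reactant end of the path, with N1-C6 at 1.48 Å (bond order 0.86).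

The next matter is the position of the top of the profile. In the calculation, the transition state lies at 46% of the stretch of the path in which the bonds change. As for the progress of the breaking bond, N1-C6 is half changed at 46% of that stretch. On the shape of the profile, the path has a single stage.

Beyond the top, the same separation is what to look at again, now on the side of the open chain. There, at 77% of the stretch of the path in which the bonds change the electronic energy at B3LYP-D3(BJ)/def2-SVP in the gas phase is 3.9 kcal/mol above the minimum at the reactant end of the path, with N1-C6 at 1.94 Å (bond order 0.25).

What remains is the height of the top itself, taken at the level of the geometry and then with a second functional on the same geometry. The ring opening has a barrier of 10.3 kcal/mol in electronic energy above the minimum at the reactant end of the path at B3LYP-D3(BJ)/def2-SVP in the gas phase. The single-point evaluation yields a barrier of 12.1 kcal/mol in electronic energy above the minimum at the reactant end of the path at ωB97M-V/def2-TZVP//B3LYP-D3(BJ)/def2-SVP in the gas phase.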